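A: Count the bonds to make and break in `C[N+:8](C)([C@@H:2](C(=O)C(F)(F)F)[CH3:3])[O-:5]>>O=C(C(F)(F)F)[CH:2]=[CH2:3].C[N:8](C)[OH:5]`. H3-O5 forms, and H3-C3 and C2-N8 break.

B: Where do those atoms sit in the reactant?

A: N8 carries a formal plus charge and holds two methyl groups, O5 and C2. O5 carries the formal minus charge. C2 holds one hydrogen, C3 and a carbonyl carbon, and that carbonyl carbon bears the trifluoromethyl group. C3 is a methyl carbon, and H3 is one of its three hydrogens.

B: Which atom takes the hydrogen, and from where?

A: O5 takes H3 from C3. The chain runs O5, N8, C2, C3, H3, all within one molecule. One reactant goes in, and two products come out.

B: What does the carbon side become?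

A: C3-C2 rises to a double bond, and that bond stands next to the carbonyl in the enone `[CH2:3]=[CH:2]C(=O)C(F)(F)F`. C2 is a stereocentre in the reactant and is no stereocentre in the enone.

B: And the nitrogen side?

A: N8 leaves with its two methyl groups and with O5, which now holds the former H3, as `CN(C)O`. The formal plus and minus charges of the reactant appear on neither product.

B: Do all these changes belong to one step?

A: They do: the calculation has them in the same step, through a transition state in which the carbonyl group is s-cis to the forming C3-C2 double bond.

B: How high is the barrier to it?

A: Each number in a solvent rests on single points at the gas-phase geometries, in electronic energy at B3LYP-D3(BJ)/def2-SVP, and is set against the gas phase; the barrier is counted from the minimum at the reactant end of the path; up to 0.5 kcal/mol counts as about the same. The calculation gives this step a barrier of 7.1 kcal/mol in the gas phase.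

B: Acetonitrile raises the barrier by 3.8 kcal/mol in the conductor-like model and raises it by 3.0 kcal/mol in SMD.

A: Toluene raises the barrier by 2.1 kcal/mol in the conductor-like model and raises it by 1.1 kcal/mol in SMD.

B: Acetonitrile leaves the barrier 1.7 kcal/mol above where toluene leaves it, both in the conductor-like model.

A: By charge is meant the IAO charge. The named atoms are C2, the carbon bearing the nitrogen, C3, the methyl carbon, N8, the nitrogen, O5, the oxygen on N8, and H3, the hydrogen that passes from C3 to O5; at these atoms H3-O5 forms, H3-C3 and C2-N8 break, and C3-C2 rises to a double bond. Signs aside, the named atoms bear 0.28 e less charge at the transition state than at the reactant end of the path. In every 100 steps computed alike whose named atoms bear over 0.10 e less charge, signs aside, at the transition state, acetonitrile in the conductor-like model lowers the barrier in 31, raises it in 33 and leaves it about the same in 36: this step belongs to the 33 with the higher barrier; in SMD acetonitrile raises this step's barrier. On the same geometries the more reliable ωB97M-V/def2-TZVP puts this step's gas-phase barrier about 13 kcal/mol higher than B3LYP-D3(BJ)/def2-SVP does, which would make it about 20 kcal/mol.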